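The reactant side holds two separate molecules, an aldehyde whose formyl group sits on a methyl-bearing alkene carbon, and a terminal alkene with one methyl group: `C[CH:9]=[CH2:8].C=[C:5](C)[CH:7]=O>>C=[C:5](C)[C@@H:9](C)[CH2:8][CH:7]=O`. In the names used below, partner A is `C=[C:5](C)[CH:7]=O`, which bears C5 and C7, and partner B is `[CH2:8]=[CH:9]C`, which bears C8 and C9. As drawn, C5-C9 forms, C7-C8 forms and C5-C7 breaks, and the formyl group ends up on the former methylene end of the alkene. In the computed path, at the reactant end of the path the two partners lie side by side in one complex.

Bond by bond, the Wiberg order (IAO basis, at B3LYP-D3(BJ)/def2-SVP) at the reactant end of the path, then at the transition state, then at the product end: C5-C9 0.00, 0.33, 1.00; C7-C8 0.01, 0.75, 1.00; C5-C7 1.04, 0.69, 0.00; C9-C8 1.96, 1.14, 0.97.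

C7 is the formyl carbon, C8 the methylene end of partner B, and C5 the alkene carbon of partner A that carries the formyl group; of the bonds that form or break, C7-C8, which forms, has come furthest at the transition state, 75% of its change in bond order, and C5-C7, which breaks, least, 33%. In the mode that belongs to the single imaginary frequency of 881i cm-1 at the transition state, C5-C7 has the largest share of the stretching of the three forming and breaking bonds: 41%.

The IAO charges on the labelled atoms, at B3LYP-D3(BJ)/def2-SVP, in e, again at the reactant end of the path, the transition state and the product end: C5 -0.01, -0.03, 0.03; C7 0.25, 0.21, 0.27; C8 -0.30, -0.32, -0.29; C9 -0.11, 0.04, -0.09.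

C9 is the inner alkene carbon of partner B, flanked by its methyl group and by C8, and of the three places it is at the transition state that C9 is most positive: by 0.15 e against the reactant end of the path, by 0.13 e against the product end. For the propene fragment as one unit, the calculation finds that partner B as a whole bears a net charge of +0.23 e at the transition state: it has given up that much negative charge to the other partner. Added up over the changing bonds that end at one atom, the Wiberg orders at the reactant end of the path, at the transition state and at the product end come to: C9 (C5-C9 and C9-C8): 1.96, 1.47, 1.97, lowest at the transition state. Lowest at the transition state, by 0.10 or more against both ends, in 84, neither lowest nor highest by that much in 15, highest in 1: that is how the sum of the orders of an atom's changing bonds stands in every 100 labelled carbon and hydrogen atoms, in the steps computed for this set as this one was, that have two or more such bonds and are more positive at the transition state than at either end of the path; C9 is among the 84 with the lowest sum at the transition state.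

With the four reacting atoms C5, C7, C8 and C9 closed into a ring at the transition state, the calculation gives a barrier in electronic energy above the separated molecules at ωB97M-V/def2-TZVP//B3LYP-D3(BJ)/def2-SVP in the gas phase that comes to 66.1 kcal/mol.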